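The bonds to be made and broken, named by atom label, stand in the drawing: `Fc1cccc([C:3]#[N+:1][O-:7])c1.CC(=O)[C:9]#[CH:2]>>CC(=O)[c:9]1[o:7][n:1][c:3](-c2cccc(F)c2)[cH:2]1`. The step drawn here, read from left to right, is a 1,3-dipolar cycloaddition of a nitrile oxide to an alkyne. Two molecules stand on the left side. The nitrile oxide `[O-:7][N+:1]#[C:3]c1cccc(F)c1` is a chain of C3, N1 and O7, with a triple bond C3-N1, a formal plus charge on N1 and a formal minus charge on O7. Its C3 carries a benzene ring with a fluorine in the meta position. The alkyne `[CH:2]#[C:9]C(C)=O` has a triple bond C2-C9, with a hydrogen on the terminal carbon C2 and an acetyl group on C9. One molecule stands on the right side, the isoxazole `CC(=O)[c:9]1[cH:2][c:3](-c2cccc(F)c2)[n:1][o:7]1`, and it holds every atom of both starting molecules. Two bonds are new. C3-C2 forms between the nitrile oxide carbon and the terminal alkyne carbon. O7-C9 forms between the nitrile oxide oxygen and the alkyne carbon that bears the acetyl group. No link between two atoms is gone outright on the product side: the triple bond C3-N1 is drawn as a double bond in the product, and the triple bond C2-C9 is drawn as a double bond as well. The formal charges on N1 and O7 are absent from the product. The ring of the product has five atoms, with the acetyl group on the carbon next to the ring oxygen and the fluorophenyl group on the carbon next to the ring nitrogen. Everything here is at B3LYP-D3(BJ)/def2-SVP in the gas phase, the geometries and harmonic frequencies too; each reaction energy is the difference between the separate, relaxed molecules of the two sides: what the product side has, less what the reactant side has; in this class two molecules become one; each species counts as an ideal gas at 1 atm, 298.15 K. This step's reaction energy: -85.4 kcal/mol in electronic energy, -67.2 kcal/mol in free energy; the correction is +18.2 kcal/mol. Two molecules end as one, so free motion has turned into vibration: the entropy term alone comes to +14.8 kcal/mol; zero-point energy and thermal enthalpy make up the other +3.4 kcal/mol of the correction. Class aside, over 22,021 computed steps in which two molecules become one, none larger than 28 non-hydrogen atoms, the corrections centre on a median of +18.1 kcal/mol, with four in five between +16.1 kcal/mol and +19.7 kcal/mol; where no class is known, add 18.1 kcal/mol to the electronic reaction energy and keep a margin of 2.0 kcal/mol. The margin is too narrow for some kinds of joining, though, whose correction is only about 15 kcal/mol. Narrowed to this class (231 counted steps) the median correction is +18.6 kcal/mol and four in five fall between +17.1 kcal/mol and +20.4 kcal/mol; the step told here stands inside that range. To estimate the reaction energy in free energy of a further step of this class, add 18.6 kcal/mol to its electronic reaction energy and allow 1.8 kcal/mol, as far as that range reaches from the median; neither margin says how accurate a reaction energy is at this level: each measures the spread of the correction. For this step the coarser estimate is -67.3 kcal/mol, the computed value -67.2 kcal/mol: 0.1 kcal/mol away, inside the coarser rule's margin of 2.0 kcal/mol. The class's rule on this step: -85.4 kcal/mol plus 18.6 kcal/mol gives -66.8 kcal/mol, 0.4 kcal/mol from the computed -67.2 kcal/mol, inside the class's margin of 1.8 kcal/mol; of the two the rule by the count of molecules lands nearer.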